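`C[C:3]([O:5][C@H:7](c1ccco1)[CH:1]=[CH2:9])=[CH2:2]>>C[C:3](=[O:5])[CH2:2][CH2:9]/[CH:1]=[CH:7]/c1ccco1`

`C[C:3]([O:5][C@H:7](c1ccoc1)[CH:1]=[CH2:9])=[CH2:2]>>C[C:3](=[O:5])[CH2:2][CH2:9]/[CH:1]=[CH:7]/c1ccoc1`

The two reactions shown share their class: either one, taken from left to right as drawn, is a Claisen-type [3,3]-sigmatropic rearrangement of an allyl vinyl or allyl aryl ether, sulfide or amine.

Both reactions share one reacting framework, the six-atom chain C2, C3, O5, C7, C1, C9. On the left-hand side of the 2-furyl member and of the 3-furyl member stands an allyl vinyl ether: O5 links C7 to C3, C3 carries a double bond to C2, and C7 is joined to C1, which carries a double bond to C9. On the right-hand side of each stands a ketone with C3 as its carbonyl carbon, and a chain runs from C3 through C2 and C9 to C1 and C7. The right-hand side has the new bond C2-C9, and the bond O5-C7 is gone. C3-O5 rises to a double bond, as does C7-C1; C2-C3 and C1-C9 each drop to a single bond. The one group that is changed is the furyl group on C7. In the 2-furyl member the ring is attached to C7 through the ring carbon bonded to the furan oxygen; in the 3-furyl member, through a ring carbon one atom removed from that oxygen. On the left-hand side this group sits on C7, an atom whose bonds change, and on the right-hand side it stands on C7 at the end of the double bond C7-C1.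

Right-hand side less left-hand side, taken between the reactant and the product, each at its lowest located minimum: that is either member's reaction energy; gas phase and electronic energy are common to the four reaction energies; a difference of 1.0 kcal/mol or less is too close to call; above that, the lower reaction energy is the more negative or less positive one; the four numbers rest on the structures optimised at B3LYP-D3(BJ)/def2-SVP.

The 2-furyl member's reaction energy at B3LYP-D3(BJ)/def2-SVP amounts to -27.4 kcal/mol, the 3-furyl member's to -25.0 kcal/mol; the two differ by 2.4 kcal/mol, with the 2-furyl member the lower.

At ωB97M-V/def2-TZVP the 2-furyl member shows a reaction energy of -25.0 kcal/mol, the 3-furyl member one of -23.4 kcal/mol; the 2-furyl member's reaction energy is the lower of the two, by 1.6 kcal/mol.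

Run the 3-furyl member's reaction forwards and the 2-furyl member's backwards, on paper: the energy of that exchange is the 3-furyl member's reaction energy less the 2-furyl member's.

The step from B3LYP-D3(BJ)/def2-SVP to ωB97M-V/def2-TZVP changes the reaction energy of the 2-furyl member by +2.4 kcal/mol and that of the 3-furyl member by +1.6 kcal/mol; the difference between the two changes by 0.8 kcal/mol, from +2.4 kcal/mol to +1.6 kcal/mol.

The count for this class covers 1,459 pairs built from 1,490 reactions: signs aside, the median is 1.1 kcal/mol for a reaction energy's shift and 0.7 kcal/mol for a difference's change, and 1.5 kcal/mol bounds the change in eight pairs out of ten; of 1,071 pairs with a lower member at B3LYP-D3(BJ)/def2-SVP, that member is still the lower at ωB97M-V/def2-TZVP in 929, the other one in 1, and the call is too close in 141; this pair is part of that count.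

If a further pair from the class is to be judged, no correction is applied: the difference at B3LYP-D3(BJ)/def2-SVP is taken over at ωB97M-V/def2-TZVP, and eight times out of ten that misses by 1.5 kcal/mol or less; in 929 of the 1,071 ranked pairs the lower member stays the same; for a single reaction energy the median shift is 1.1 kcal/mol, above the difference's 0.7 kcal/mol yet under two times that; the 1.5 kcal/mol reflects how the differences scatter, not how accurate either level is.

The rule, applied to this pair, misses by 0.8 kcal/mol, within the 1.5 kcal/mol allowed; and the 2-furyl member keeps the lower reaction energy from B3LYP-D3(BJ)/def2-SVP to ωB97M-V/def2-TZVP.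

How often such an estimate holds was counted on some computed cases of the class; for further cases it may hold less often.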